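Bonds to account for in `C/[CH:8]=[CH:2]/[CH2:3][B-:6](F)(F)[N+:1](C1CC1)=[CH2:7]>>C[C@H:8]([CH2:7][N:1](C1CC1)[B:6](F)F)[CH:2]=[CH2:3]`: C8-C7 forms and C3-B6 breaks. The step drawn here, read from left to right, is a transfer of the allyl group from boron to the imine carbon within the adduct of an allylborane with an imine, over a ring of six, giving an aminoborane. Reading the drawing: N1 carries the cyclopropyl group and the formal plus charge, C7 is its methylene end, B6 holds two fluorines and the formal minus charge, and C8 bears the methyl group. Round the ring: C8, C7, N1, B6, C3, C2, and back to C8, six atoms. The drawn bonds shift as well: C2-C3 rises to a double bond, while C8-C2 and N1-C7 each drop to a single bond.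

Open questions: does C8-C7 form while C3-B6 is still in place? How long are both at the saddle point? How high is the climb, and where does the step end?

Lengths for scale: the end structures have C3-B6 at 1.62 Å at the reactant end of the path and C8-C7 at 1.55 Å at the product end of the path. The optimised saddle point has 2.10 Å for C8-C7 and 1.92 Å for C3-B6 at the transition state. Its six-atom ring is a boat.

Convention for the next part: by bond order is meant the Wiberg bond order in the IAO basis, by charge the IAO charge, at B3LYP-D3(BJ)/def2-SVP. How far has each bond come? C8-C7 stands at 46% of its change in bond order at the transition state, and C3-B6 stands at 42% of its change in bond order. On average the two forming and breaking bonds stand at 44% of their change in bond order; the transition state is central. The path has a single stage, and along the path C8-C7 and C3-B6 change together.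

What about the bonds that shift around the ring? The saddle point has C2-C3 with a bond order of 1.38 at the transition state, C8-C2 with a bond order of 1.41 and N1-C7 with a bond order of 1.36. N1-B6 is drawn single at both ends; the calculation has N1-B6 with a bond order of 0.89.

Does charge gather on C7, the carbon taking the new bond? The computed structures carry a charge of -0.06 e on C7 at the reactant end of the path and a charge of -0.12 e on C7 at the transition state.

Now the energies. What follows is electronic energy at ωB97M-V/def2-TZVP on geometries from B3LYP-D3(BJ)/def2-SVP in the gas phase, with each barrier counted from the minimum at the reactant end of the path, wherever nothing else is named. The climb comes out as a 15.4 kcal/mol barrier at ωB97M-V/def2-TZVP//B3LYP-D3(BJ)/def2-SVP in the gas phase, in electronic energy, above the minimum at the reactant end of the path. The aminoborane end of the step lies at a reaction energy of -22.9 kcal/mol at ωB97M-V/def2-TZVP//B3LYP-D3(BJ)/def2-SVP in the gas phase, in electronic energy, between the minima at the two ends of the path.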